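I keep seeing "the barrier" of this hydrogen shift quoted as different numbers, so which one is it?

Let us start with the molecule, `C=C/C=C\C=C/COC(F)(F)F`, and the labelled step, `C=C/[CH:1]=[CH:8]\[CH:6]=[CH:5]/[CH2:2]OC(F)(F)F>>C=C[CH2:1]/[CH:8]=[CH:6]\[CH:5]=[CH:2]\OC(F)(F)F`. C2 stands at one end of the reacting chain. It carries an oxygen with a trifluoromethyl group on it, and it also carries H2, the hydrogen that moves. C1 stands at the other end, and a vinyl group sits on it. Between these two ends lie C8, C6 and C5, and the drawn double bonds are C8-C1 and C5-C6.

Now read off what has to change. H2-C1 forms and H2-C2 breaks. C2-C5 rises to a double bond, C6-C8 rises to a double bond, C5-C6 drops to a single bond, and C8-C1 drops to a single bond.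

Two questions are open, and they are good ones to keep apart. How high does the saddle point of this step stand above the reactant? And does that height stay put when the method behind the energy, or the medium around the molecule, is changed?

Any number needs a convention, and ours is this: barriers are counted from the reactant at its lowest located minimum; unless something else is named they are given in electronic energy, in the gas phase, at ωB97M-V/def2-TZVP//B3LYP-D3(BJ)/def2-SVP. The step then comes with a 38.8 kcal/mol barrier in electronic energy above the reactant at its lowest located minimum at ωB97M-V/def2-TZVP//B3LYP-D3(BJ)/def2-SVP in the gas phase.

Beside that number stand others for the same saddle point. Keeping the structures of the saddle point and of the minima on both sides as B3LYP-D3(BJ)/def2-SVP gave them, the barrier in electronic energy above the reactant at its lowest located minimum in the gas phase is 36.7 kcal/mol at B3LYP-D3(BJ)/def2-SVP, 38.3 kcal/mol at B3LYP-D3(BJ)/6-31G(d), 39.5 kcal/mol at M06-2X/def2-TZVP, 38.5 kcal/mol at ωB97X-D/6-311+G(d,p) and 38.8 kcal/mol at ωB97M-V/def2-TZVP.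

You can also set each method against the one that made the geometries. Take the first comparison: in electronic energy in the gas phase, the change from B3LYP-D3(BJ)/def2-SVP to B3LYP-D3(BJ)/6-31G(d)//B3LYP-D3(BJ)/def2-SVP raises the barrier, counted from the reactant at its lowest located minimum, by 1.6 kcal/mol. Next, in electronic energy in the gas phase, the change from B3LYP-D3(BJ)/def2-SVP to M06-2X/def2-TZVP//B3LYP-D3(BJ)/def2-SVP raises the barrier, counted from the reactant at its lowest located minimum, by 2.8 kcal/mol. The third comparison runs the same way: in electronic energy in the gas phase, the change from B3LYP-D3(BJ)/def2-SVP to ωB97X-D/6-311+G(d,p)//B3LYP-D3(BJ)/def2-SVP raises the barrier, counted from the reactant at its lowest located minimum, by 1.8 kcal/mol.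

The medium comes last, with a continuum placed around the molecule. For acetonitrile, going from the gas phase to a conductor-like polarizable continuum model of acetonitrile at B3LYP-D3(BJ)/def2-SVP, in electronic energy, raises the barrier, counted from the reactant at its lowest located minimum, by 1.7 kcal/mol. With the other model of that solvent, going from the gas phase to the SMD (solvation model based on density) continuum model of acetonitrile at B3LYP-D3(BJ)/def2-SVP, in electronic energy, raises the barrier, counted from the reactant at its lowest located minimum, by 1.9 kcal/mol. Turning to toluene, going from the gas phase to a conductor-like polarizable continuum model of toluene at B3LYP-D3(BJ)/def2-SVP, in electronic energy, moves the barrier, counted from the reactant at its lowest located minimum, by 1.0 kcal/mol, which counts as about the same. With its other model, going from the gas phase to the SMD (solvation model based on density) continuum model of toluene at B3LYP-D3(BJ)/def2-SVP, in electronic energy, moves the barrier, counted from the reactant at its lowest located minimum, by 0.8 kcal/mol, which counts as about the same.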